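Notes on `Fc1cc(F)cc([C:4]2=[CH:1][CH2:8]O[CH2:6]2)c1>>Fc1cc(F)cc(-[c:4]2[cH:1][cH:8]o[cH:6]2)c1.[H][H]`: in the reactant the ring oxygen sits right next to C8 and to C6, and the aryl group sits on C4, the carbon bonded to C6. As drawn, from left to right, this step is a loss of dihydrogen from a five-membered ring (a 1,4-elimination across the ring).

Molecule by molecule, then. The reactant `Fc1cc(F)cc(C2=CCOC2)c1` is one five-membered ring of four carbons and one oxygen, with one carbon-carbon double bond in it and a phenyl ring attached to one end of that double bond. The phenyl ring carries two fluorines, each meta to the point of attachment.

Now the reacting atoms. C4 and C1 are the two ends of the ring's double bond. C4 bears no hydrogen, only the aryl group, and C1 bears one hydrogen. C8 is bonded to C1 and to the ring oxygen. It is a methylene carbon, and H8 is one of its two hydrogens. C6 is bonded to C4 and to the ring oxygen. It is a methylene carbon too, and H6 is one of its two hydrogens. Worth keeping straight: H8 and H6 start on different carbons, and those carbons are linked through the oxygen on one side and through C1 and C4 on the other.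

Two bonds break: H8-C8 and C6-H6. One bond forms: H8-H6, and that pair leaves as `[H][H]`. Three ring bonds change order. C8-C1 rises to a double bond. C4-C6 rises to a double bond. C1-C4 drops to a single bond. The two ring bonds to oxygen stay single as drawn, and so does the bond from C4 to the aryl group.

What is new in `Fc1cc(F)cc(-[c:4]2[cH:1][cH:8]o[cH:6]2)c1` is the furan ring, and C8 and C6 now bear one hydrogen each.

In this class one molecule passes through the saddle point; level, geometries and harmonic frequencies: B3LYP-D3(BJ)/def2-SVP; an ideal gas, 298.15 K, 1 atm; barriers count from the reactant at its lowest located minimum. Added here are the changes in zero-point energy and thermal enthalpy and the entropy term, which is minus the temperature times the change in entropy. In electronic energy 51.3 kcal/mol, in free energy 47.6 kcal/mol: this reaction's correction comes to -3.7 kcal/mol. In the 159 reactions counted for this class the median correction is -4.1 kcal/mol, four in five from -4.8 kcal/mol to -3.7 kcal/mol; here it lies at the upper end of that range. Among these reactions a correction of -4.1 kcal/mol brought the electronic barrier to the one in free energy, within a margin of 0.7 kcal/mol, in at least four cases in five. Here: 51.3 kcal/mol less 4.1 kcal/mol leaves 47.2 kcal/mol, against 47.6 kcal/mol computed: 0.4 kcal/mol apart, inside the margin.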